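What has to be made and what has to be broken in `C[C:8]#[N+:7][CH-:3][C:6](Oc1ccccc1)=[CH2:1]>>C[C:8]1=[N:7][CH:3]=[C:6](Oc2ccccc2)[CH2:1]1`? C8-C1 is the one bond drawn as new, and the other atoms of the chain stay joined as they were. As drawn, from left to right, this step is a 1,5-electrocyclisation of a C-vinyl nitrile ylide.

Next comes the bookkeeping along the chain. C8-N7 is triple on the left and double on the right. C3-C6 gains double-bond character. C6-C1 drops to a single bond. On the left N7 bears the formal positive charge and C3 the formal negative charge; on the right both formal charges are gone. A methyl group sits on C8, and a phenoxy group sits on C6, which is bonded to both C3 and C1. C1 is a methylene end, and this carbon has to bond to C8. The product is a five-membered ring.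

That leaves several things to establish. How close are C8 and C1 at the saddle point? How far has each bond moved there? Does charge pass between the two ends of the new bond? How high is the climb, and where does it stop?

Distance comes first: the calculation finds a C8-C1 distance of 2.45 Å at the transition state, against a C8-C1 distance of 1.52 Å at the product end of the path. A distance alone says nothing about bonding, and a measure of bonding needs a convention: bond orders are Wiberg bond orders in the IAO basis and charges are IAO charges, at B3LYP-D3(BJ)/def2-SVP. How far has the new bond come? C8-C1 stands at 25% of its change in bond order at the transition state. The saddle point shows C8-C1 with a bond order of 0.30 and C3-C6 with a bond order of 1.28. The bonds of the old multiple system appear as C8-N7 with a bond order of 1.94 and C6-C1 with a bond order of 1.51. The link between N7 and C3, drawn single on both sides, appears as C3-N7 with a bond order of 1.39.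

A careful reader asks next whether charge has moved between the two carbons. The optimised structures carry a charge of -0.41 e on C1 at the reactant end of the path and a charge of -0.40 e on C1 at the transition state. The other end of the new bond shows a charge of -0.02 e on C8 at the reactant end of the path and a charge of 0.07 e on C8 at the transition state.

Where does the saddle point lie between reactant and product? This is an early transition state, and along the path the bonds change in one stage.

Only now can the height be asked for. Unless something else is named, an energy here is an electronic energy at ωB97M-V/def2-TZVP on geometries from B3LYP-D3(BJ)/def2-SVP in the gas phase, and a barrier is counted from the reactant at its lowest located minimum. The climb comes out as an 11.4 kcal/mol barrier in electronic energy above the reactant at its lowest located minimum at ωB97M-V/def2-TZVP//B3LYP-D3(BJ)/def2-SVP in the gas phase. Where does the step end? The two sides are separated by a -47.1 kcal/mol reaction energy in electronic energy between the separate, relaxed molecules of the two sides at ωB97M-V/def2-TZVP//B3LYP-D3(BJ)/def2-SVP in the gas phase.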